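I start from the drawing, `C[C:10]([CH3:9])=[C:6](C)[CH-:1][N+:2]#[C:3]C(F)F>>C[C:10](=[CH2:9])/[C:6](C)=[CH:1]\[N:2]=[CH:3]\C(F)F`: H9-C3 has to form and H9-C9 has to break. As drawn, from left to right, this step is a [1,6] shift of hydrogen from a methyl group, cis to the dipole on the far carbon of the vinyl group, to the nitrile carbon of a C-vinyl nitrile ylide, giving a 2-azatriene. H9 leaves C9, a carbon of a methyl group on C10. It ends up on C3, the carbon that carries the difluoromethyl group and is triply bonded to N2 in the reactant. The carbon chain has to reorganise as well. C9-C10 rises to a double bond. C6-C1 rises to a double bond. C10-C6 drops to a single bond. N2-C3 drops from a triple to a double bond. The product as drawn has no formal charges left.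

I take the saddle point and the minima on both sides as optimised at B3LYP-D3(BJ)/def2-SVP. Each further level is a single point on those geometries. Three questions are open. How high is the barrier at each level? What is the reaction energy at each level? How far does each barrier stand from the one at the geometry's own level?

I need an energy now. What follows is electronic energy at B3LYP-D3(BJ)/def2-SVP in the gas phase, with each barrier counted from the reactant at its lowest located minimum, wherever nothing else is named. The calculation gives a 12.8 kcal/mol barrier at B3LYP-D3(BJ)/def2-SVP in the gas phase, in electronic energy, above the reactant at its lowest located minimum. For the whole step I write down a reaction energy of -23.0 kcal/mol at B3LYP-D3(BJ)/def2-SVP in the gas phase, in electronic energy, between the reactant and the product, each at its lowest located minimum.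

I turn to PBE0-D3(BJ)/def2-SVP, which keeps the basis set of the geometry's own level. The saddle point now stands at an 11.5 kcal/mol barrier at PBE0-D3(BJ)/def2-SVP//B3LYP-D3(BJ)/def2-SVP in the gas phase, in electronic energy, above the reactant at its lowest located minimum. The whole step comes to a reaction energy of -22.6 kcal/mol at PBE0-D3(BJ)/def2-SVP//B3LYP-D3(BJ)/def2-SVP in the gas phase, in electronic energy, between the reactant and the product, each at its lowest located minimum. Going from B3LYP-D3(BJ)/def2-SVP to PBE0-D3(BJ)/def2-SVP//B3LYP-D3(BJ)/def2-SVP, in electronic energy in the gas phase, lowers the barrier, counted from the reactant at its lowest located minimum, by 1.3 kcal/mol.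

Now I keep that functional and change the basis set, which brings me to PBE0-D3(BJ)/def2-TZVP. Here I note a 12.7 kcal/mol barrier at PBE0-D3(BJ)/def2-TZVP//B3LYP-D3(BJ)/def2-SVP in the gas phase, in electronic energy, above the reactant at its lowest located minimum. Beside it goes a reaction energy of -23.9 kcal/mol at PBE0-D3(BJ)/def2-TZVP//B3LYP-D3(BJ)/def2-SVP in the gas phase, in electronic energy, between the reactant and the product, each at its lowest located minimum. Going from B3LYP-D3(BJ)/def2-SVP to PBE0-D3(BJ)/def2-TZVP//B3LYP-D3(BJ)/def2-SVP, in electronic energy in the gas phase, moves the barrier, counted from the reactant at its lowest located minimum, by 0.1 kcal/mol: the two values count as about the same.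

Next is another functional on the original basis set, ωB97X-D/def2-SVP. That single point yields a 13.5 kcal/mol barrier at ωB97X-D/def2-SVP//B3LYP-D3(BJ)/def2-SVP in the gas phase, in electronic energy, above the reactant at its lowest located minimum. The step as a whole has a reaction energy of -24.0 kcal/mol at ωB97X-D/def2-SVP//B3LYP-D3(BJ)/def2-SVP in the gas phase, in electronic energy, between the reactant and the product, each at its lowest located minimum. Going from B3LYP-D3(BJ)/def2-SVP to ωB97X-D/def2-SVP//B3LYP-D3(BJ)/def2-SVP, in electronic energy in the gas phase, moves the barrier, counted from the reactant at its lowest located minimum, by 0.7 kcal/mol: the two values count as about the same.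

One level remains, ωB97M-V/def2-TZVP. I record a 16.3 kcal/mol barrier at ωB97M-V/def2-TZVP//B3LYP-D3(BJ)/def2-SVP in the gas phase, in electronic energy, above the reactant at its lowest located minimum. With it stands a reaction energy of -26.6 kcal/mol at ωB97M-V/def2-TZVP//B3LYP-D3(BJ)/def2-SVP in the gas phase, in electronic energy, between the reactant and the product, each at its lowest located minimum. Going from B3LYP-D3(BJ)/def2-SVP to ωB97M-V/def2-TZVP//B3LYP-D3(BJ)/def2-SVP, in electronic energy in the gas phase, raises the barrier, counted from the reactant at its lowest located minimum, by 3.5 kcal/mol.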